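`CCC[C:9]#[N+:8][N-:6]C.C1C[C:2](=[O:1])C1`

Here on the board is the ring of five atoms in which the bonds change, C9, N8, N6, C2 and O1, drawn in the whole reaction `CCC[C:9]#[N+:8][N-:6]C.C1C[C:2](=[O:1])C1>>CCC[C:9]1=[N:8][N:6](C)[C:2]2(CCC2)[O:1]1`. C9 carries the propyl chain and N6 the methyl group, while N8 bears the formal positive charge and N6 the negative one. C2 and O1 are the carbonyl group of the other partner. Two bonds form, C9-O1 and N6-C2, and O1-C2 drops to a single bond. C9-N8 is drawn triple on the left and double on the right. The step drawn here, read from left to right, is a 1,3-dipolar cycloaddition of a nitrile imine to a carbonyl group.

How high is the pass on the way to this ring? And when we say "the barrier", which number do we write down: which kind of energy, which level, which medium? Let us fix our convention. Unless the sentence names something else, read every energy as electronic energy at ωB97M-V/def2-TZVP on geometries from B3LYP-D3(BJ)/def2-SVP in the gas phase and every barrier as measured from the complex of the two partners.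

On that footing, the saddle point stands at a barrier of 11.2 kcal/mol at ωB97M-V/def2-TZVP//B3LYP-D3(BJ)/def2-SVP in the gas phase, in electronic energy, above the complex of the two partners. Now we keep both structures and walk through the kinds of energy. With the zero-point term, we write a barrier of 11.5 kcal/mol at ωB97M-V/def2-TZVP//B3LYP-D3(BJ)/def2-SVP in the gas phase, in electronic energy with zero-point energy, above the complex of the two partners. Enthalpy comes to a barrier of 10.4 kcal/mol at ωB97M-V/def2-TZVP//B3LYP-D3(BJ)/def2-SVP in the gas phase, in enthalpy, above the complex of the two partners.

The next quantity is the one that enters a rate expression: the difference between the saddle point and the minimum it is counted from, with all thermal terms included. The harmonic treatment puts a barrier of 13.3 kcal/mol at ωB97M-V/def2-TZVP//B3LYP-D3(BJ)/def2-SVP in the gas phase, in free energy (harmonic, 1 atm), above the complex of the two partners on the board. Changing the standard state, we write a barrier of 13.3 kcal/mol at ωB97M-V/def2-TZVP//B3LYP-D3(BJ)/def2-SVP in the gas phase, in free energy (harmonic, 1 M), above the complex of the two partners. Giving the low modes their own treatment, we have a barrier of 12.9 kcal/mol at ωB97M-V/def2-TZVP//B3LYP-D3(BJ)/def2-SVP in the gas phase, in free energy (low modes after Grimme, 1 atm), above the complex of the two partners. Our last entry in this column, with the standard state changed once again, is a barrier of 12.9 kcal/mol at ωB97M-V/def2-TZVP//B3LYP-D3(BJ)/def2-SVP in the gas phase, in free energy (low modes after Grimme, 1 M), above the complex of the two partners.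

What happens when we hold the structures still and change the method? Level after level on the same structures (the saddle point and the minima on both sides, from B3LYP-D3(BJ)/def2-SVP), the barrier in electronic energy above the complex of the two partners in the gas phase reads 11.1 kcal/mol at B3LYP-D3(BJ)/def2-SVP, 11.6 kcal/mol at B3LYP/6-31G(d), 11.9 kcal/mol at B3LYP-D3(BJ)/def2-TZVP, 12.4 kcal/mol at ωB97X-D/def2-SVP and 11.2 kcal/mol at ωB97M-V/def2-TZVP. Let us set three of these against the level that made the geometries. To begin with, set against B3LYP-D3(BJ)/def2-SVP, B3LYP/6-31G(d)//B3LYP-D3(BJ)/def2-SVP moves the barrier, counted from the complex of the two partners, by 0.5 kcal/mol: the two values count as about the same; both barriers are in electronic energy in the gas phase. Next, set against B3LYP-D3(BJ)/def2-SVP, B3LYP-D3(BJ)/def2-TZVP//B3LYP-D3(BJ)/def2-SVP moves the barrier, counted from the complex of the two partners, by 0.8 kcal/mol: the two values count as about the same; both barriers are in electronic energy in the gas phase. Then, set against B3LYP-D3(BJ)/def2-SVP, ωB97X-D/def2-SVP//B3LYP-D3(BJ)/def2-SVP raises the barrier, counted from the complex of the two partners, by 1.3 kcal/mol; both barriers are in electronic energy in the gas phase.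

We have one more column to fill: what does a surrounding continuum do to the barrier? For one model of the first solvent, the barrier, counted from the complex of the two partners, moves by 0.4 kcal/mol on the way from the gas phase into a conductor-like polarizable continuum model of acetonitrile, at B3LYP-D3(BJ)/def2-SVP, in electronic energy: the two values count as about the same. With the second model of that solvent, the barrier, counted from the complex of the two partners, moves by 0.0 kcal/mol on the way from the gas phase into the SMD (solvation model based on density) continuum model of acetonitrile, at B3LYP-D3(BJ)/def2-SVP, in electronic energy: the two values count as about the same. Turning to the other solvent, the barrier, counted from the complex of the two partners, moves by 0.2 kcal/mol on the way from the gas phase into a conductor-like polarizable continuum model of toluene, at B3LYP-D3(BJ)/def2-SVP, in electronic energy: the two values count as about the same. Its second model completes the column: the barrier, counted from the complex of the two partners, moves by 0.3 kcal/mol on the way from the gas phase into the SMD (solvation model based on density) continuum model of toluene, at B3LYP-D3(BJ)/def2-SVP, in electronic energy: the two values count as about the same.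

Where does the step lead? The path ends at a reaction energy of -41.0 kcal/mol at B3LYP-D3(BJ)/def2-SVP in the gas phase, in electronic energy, between the minima at the two ends of the path. The ring lies at a reaction energy of -48.9 kcal/mol at ωB97M-V/def2-TZVP//B3LYP-D3(BJ)/def2-SVP in the gas phase, in electronic energy, between the minima at the two ends of the path.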